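`CCOc1cccc([C:2]#[N+:3][S-:9])c1.Cl[C:5]#[CH:7]`

The aryl ring with its ethoxy group stands on C2 of `CCOc1cccc([C:2]#[N+:3][S-:9])c1`. C2 is joined by a triple bond to N3, which carries the formal positive charge, and N3 is bonded to S9, which carries the formal negative charge and no other group. C2 and S9 are the two ends of this three-atom chain, with N3 between them. In `[CH:7]#[C:5]Cl` the triple bond joins C5, which bears the chlorine, to C7, which bears the hydrogen.

Which alkyne carbon goes to which end of the chain? Two bonds form on each path, and N3 forms no new bond on either. On the substituted carbon at carbon path, C2-C5 and S9-C7 form: `CCOc1cccc([C:2]#[N+:3][S-:9])c1.Cl[C:5]#[CH:7]>>CCOc1cccc(-[c:2]2[n:3][s:9][cH:7][c:5]2Cl)c1`. The chlorine then stands on the ring carbon next to the aryl-bearing carbon, in `CCOc1cccc(-[c:2]2[n:3][s:9][cH:7][c:5]2Cl)c1`. On the substituted carbon at sulfur path, C2-C7 and S9-C5 form: `CCOc1cccc([C:2]#[N+:3][S-:9])c1.Cl[C:5]#[CH:7]>>CCOc1cccc(-[c:2]2[n:3][s:9][c:5](Cl)[cH:7]2)c1`. The chlorine then stands on the ring carbon next to sulfur, in `CCOc1cccc(-c2cc(Cl)sn2)c1`. Either product holds a five-membered ring of three carbons, one nitrogen and one sulfur.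

What might the structures alone say about this pairing? The forecaster reasoned that S9 would be the nucleophilic end of the dipole and that C2 would be its electrophilic end. It reasoned that the choice should fall to the alkyne carbon where the empty orbital is largest. The forecaster thought, probably mistakenly, that chlorine would push lone-pair density onto C5 and that C7 would keep the larger coefficient in the empty orbital; such donation usually puts the density on the far carbon, C7, and favours C5 in the empty orbital. From its premise, the forecaster reasoned that S9 should bond to C7 and that C2 should then close onto C5. The forecaster expected that the substituted carbon at carbon path would have the lower barrier.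

The level is ωB97M-V/def2-TZVP//B3LYP-D3(BJ)/def2-SVP in the gas phase and the energies are given in electronic energy, unless something else is named; a barrier is counted from the separated molecules. On the two barriers, the blind forecast that the substituted carbon at carbon path would have the lower barrier does not hold: the barrier in electronic energy above the separated molecules at ωB97M-V/def2-TZVP//B3LYP-D3(BJ)/def2-SVP in the gas phase on the substituted carbon at carbon path, 12.8 kcal/mol, and that on the substituted carbon at sulfur path, 13.4 kcal/mol, are about the same.

How far have the new bonds come at the top of each path? By bond order is meant the Wiberg bond order in the IAO basis, by charge the IAO charge, at B3LYP-D3(BJ)/def2-SVP. The optimised structure shows 2.38 Å for C2-C5 and 2.66 Å for S9-C7 at the transition state of the substituted carbon at carbon path. S9-C7 and C2-C5 are about equally far along at the transition state of the substituted carbon at carbon path. With the alkyne ends swapped, the optimised structure has 2.31 Å for C2-C7 and 2.76 Å for S9-C5 at the transition state of the substituted carbon at sulfur path. C2-C7 and S9-C5 are about equally far along at the transition state of the substituted carbon at sulfur path. The transition state is early in both paths.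

Now the two barriers side by side. The barrier in electronic energy above the separated molecules at ωB97M-V/def2-TZVP//B3LYP-D3(BJ)/def2-SVP in the gas phase of the substituted carbon at sulfur path and that of the substituted carbon at carbon path lie 0.6 kcal/mol apart, which counts as about the same. The substituted carbon at carbon path and the substituted carbon at sulfur path lie too close to name a winner.

What do the atoms of the chain carry at the saddle points? The two paths are about the same in the charge on C2 and the charge on S9, all at the transition state. The alkyne carbons remain to be read. Taking the alkyne carbon that meets C2 and then the one that meets S9, the saddle point has -0.16 e on C5 at the transition state of the substituted carbon at carbon path and -0.21 e on C7. In the same order, the other pairing has -0.27 e on C7 at the transition state of the substituted carbon at sulfur path and -0.10 e on C5.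

And what separates the two sides of each reaction in energy? The reaction energy in electronic energy between the separate, relaxed molecules of the two sides at ωB97M-V/def2-TZVP//B3LYP-D3(BJ)/def2-SVP in the gas phase on the substituted carbon at carbon path, -90.1 kcal/mol, and that on the substituted carbon at sulfur path, -90.0 kcal/mol, are about the same. A second pair of barriers stands beside those given above: the barrier in electronic energy above the separated molecules at B3LYP-D3(BJ)/def2-SVP in the gas phase on the substituted carbon at carbon path, 8.3 kcal/mol, and that on the substituted carbon at sulfur path, 9.3 kcal/mol, are about the same.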